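`c1ccc(O[C:2]2=[CH:6][C@H:3]([B:8]3OCCO3)[CH:5]=[CH:4]2)cc1`

Take nothing on trust and start with the drawing. The ring holds five carbons. C3 carries a hydrogen and the boron B8, and B8 bears two oxygens of its own five-membered ring. C5 and C6 are the neighbours of C3. C5 carries only a hydrogen, and it is the carbon that must receive the boron. C2 stands next to C6 and carries a phenoxy group through its oxygen. C4 joins C5 to C2. The step as drawn is `c1ccc(O[C:2]2=[CH:6][C@H:3]([B:8]3OCCO3)[CH:5]=[CH:4]2)cc1>>c1ccc(O[C:2]2=[CH:4][C@@H:5]([B:8]3OCCO3)[CH:3]=[CH:6]2)cc1`. B8-C3 breaks and B8-C5 forms; C3-C6 and C4-C2 rise to double bonds, while C5-C4 and C2-C6 drop to single bonds.

As drawn, from left to right, this step is a [1,5]-sigmatropic shift of a boryl group around a cyclopentadiene ring. The two sides of this step are mirror images of one molecule, which a drawing without stereo marks does not show: the step is degenerate.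

The forecaster reasoned that the two oxygens on B8 would partly quench its empty p orbital. A boron of that kind should gain less from the ring's pi system at a bridged saddle point. The phenoxy group on C2 was expected to help a little as a donor into the ring. The forecaster judged that the weak acidity of the boron would set the height of the barrier. The forecaster reasoned that mirror-image ends should give a symmetric profile around a single transition state midway. It concluded that B8-C3 and B8-C5 should change together and that the transition state should be central. It expected the path to run in a single stage.

Each of these claims can be tested against the calculation, once its terms are fixed. Unless the sentence names something else, read every energy as electronic energy at B3LYP-D3(BJ)/def2-SVP in the gas phase and every barrier as measured from the minimum at the reactant end of the path. By bond order is meant the Wiberg bond order in the IAO basis, by charge the IAO charge.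

What do B8-C5 and B8-C3 look like on the first leg? The point at 25% of the stretch of the path in which the bonds change has an electronic energy at B3LYP-D3(BJ)/def2-SVP in the gas phase of 7.6 kcal/mol above the minimum at the reactant end of the path, with 2.05 Å for B8-C5 (bond order 0.20), 1.61 Å for B8-C3 (0.80).

Where on the stretch does the top of the climb lie? The transition state is reached at 51% of the stretch of the path in which the bonds change. The blind forecast that the transition state would be central holds: early or late is judged here by the bond orders: on average the two forming and breaking bonds have come 51% of their way at the transition state (early under 40%, late over 60%), which makes it central; the place on the way, in per cent of the stretch, is a second measure.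

How far along has B8-C5 made its change, and how far B8-C3? B8-C5 has made half of its change by 47% of the stretch of the path in which the bonds change, and B8-C3 has made half of its change by 53% of that stretch. The blind forecast that the two bonds would change together along the path has the numbers leaning against it: they put B8-C5 ahead, though not by enough on every measure for a firm call.

And how high is that top? The calculation gives a barrier of 14.0 kcal/mol at ωB97M-V/def2-TZVP//B3LYP-D3(BJ)/def2-SVP in the gas phase, in electronic energy, above the minimum at the reactant end of the path. Beside it stands a barrier of 13.3 kcal/mol at B3LYP-D3(BJ)/def2-SVP in the gas phase, in electronic energy, above the minimum at the reactant end of the path. The blind forecast of 23.0 kcal/mol for the barrier in electronic energy above the minimum at the reactant end of the path at B3LYP-D3(BJ)/def2-SVP in the gas phase came out 9.7 kcal/mol too high.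

The shape of the path remains to be checked. The blind forecast that the path would run in one stage holds: the path has a single stage.

Past the top, what is left of B8-C3, and what has B8-C5 become? The point at 97% of the stretch of the path in which the bonds change has an electronic energy at B3LYP-D3(BJ)/def2-SVP in the gas phase of 3.0 kcal/mol above the minimum at the reactant end of the path, with 1.59 Å for B8-C5 (bond order 0.85), 2.22 Å for B8-C3 (0.12). Yet the point at 97% of that stretch is not the path's end: its energy stands 3.2 kcal/mol above the minimum at the product end of the path. Between the two minima the calculation finds a reaction energy of -0.2 kcal/mol at B3LYP-D3(BJ)/def2-SVP in the gas phase, in electronic energy, between the minima at the two ends of the path.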